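Ring first: at the saddle point the reacting atoms form a ring of six atoms, and the step as drawn is `C/[CH:2]=[CH:1]\[CH:7]=[O:5].C1C[CH:8]=[CH:6]O1>>C[C@@H:2]1[CH:1]=[CH:7][O:5][C@@H:6]2OCC[C@H:8]12`. As drawn, from left to right, this step is a hetero-Diels-Alder reaction of a heterodiene with an alkene.

Reading the labels off the open-chain partner, `C/[CH:2]=[CH:1]\[CH:7]=[O:5]`: C2 carries the methyl group and is doubly bonded to C1, C1 is singly bonded to C7, and C7 is doubly bonded to O5. In the cyclic partner, `[CH:8]1=[CH:6]OCC1`, C8 is doubly bonded to C6, and C6 also carries the ring oxygen. Two bonds form, C2-C8 and O5-C6. C1-C7 rises to a double bond, while C2-C1, C7-O5 and C8-C6 each drop to a single bond. The drawn product, `C[C@@H:2]1[CH:1]=[CH:7][O:5][C@@H:6]2OCC[C@@H:8]21`, holds a six-membered ring and a five-membered ring that share C8-C6. The transition state is exo.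

The saddle point and the minima on both sides were optimised at B3LYP-D3(BJ)/def2-SVP, and every other level here is a single point on those structures. Open questions for these notes: how high is the barrier at each level, what is the reaction energy at each, and by how much does each barrier differ from the one at the geometry's own level?

What follows is electronic energy at B3LYP-D3(BJ)/def2-SVP in the gas phase, with each barrier counted from the separated molecules, wherever nothing else is named. The starting number is a 16.0 kcal/mol barrier at B3LYP-D3(BJ)/def2-SVP in the gas phase, in electronic energy, above the separated molecules. Changing only the basis set brings a 19.3 kcal/mol barrier at B3LYP-D3(BJ)/def2-TZVP//B3LYP-D3(BJ)/def2-SVP in the gas phase, in electronic energy, above the separated molecules. A second functional on the original basis set brings a 14.5 kcal/mol barrier at PBE0-D3(BJ)/def2-SVP//B3LYP-D3(BJ)/def2-SVP in the gas phase, in electronic energy, above the separated molecules. A third functional on that basis set comes out with a 19.5 kcal/mol barrier at ωB97X-D/def2-SVP//B3LYP-D3(BJ)/def2-SVP in the gas phase, in electronic energy, above the separated molecules. With another basis set, this third functional has a 20.9 kcal/mol barrier at ωB97X-D/6-311+G(d,p)//B3LYP-D3(BJ)/def2-SVP in the gas phase, in electronic energy, above the separated molecules. The remaining level yields a 21.9 kcal/mol barrier at M06-2X/def2-TZVP//B3LYP-D3(BJ)/def2-SVP in the gas phase, in electronic energy, above the separated molecules.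

Now the reaction energies, with the levels in the same order. The starting number here is a -33.6 kcal/mol reaction energy at B3LYP-D3(BJ)/def2-SVP in the gas phase, in electronic energy, between the separate, relaxed molecules of the two sides. Next comes a -27.1 kcal/mol reaction energy at B3LYP-D3(BJ)/def2-TZVP//B3LYP-D3(BJ)/def2-SVP in the gas phase, in electronic energy, between the separate, relaxed molecules of the two sides. Then there is a -42.3 kcal/mol reaction energy at PBE0-D3(BJ)/def2-SVP//B3LYP-D3(BJ)/def2-SVP in the gas phase, in electronic energy, between the separate, relaxed molecules of the two sides. The third functional brings a -39.6 kcal/mol reaction energy at ωB97X-D/def2-SVP//B3LYP-D3(BJ)/def2-SVP in the gas phase, in electronic energy, between the separate, relaxed molecules of the two sides. With its other basis set, the calculation yields a -34.1 kcal/mol reaction energy at ωB97X-D/6-311+G(d,p)//B3LYP-D3(BJ)/def2-SVP in the gas phase, in electronic energy, between the separate, relaxed molecules of the two sides. The remaining level has a -35.9 kcal/mol reaction energy at M06-2X/def2-TZVP//B3LYP-D3(BJ)/def2-SVP in the gas phase, in electronic energy, between the separate, relaxed molecules of the two sides.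

Then the shifts of the barrier, level by level. Basis set change: in electronic energy in the gas phase, the change from B3LYP-D3(BJ)/def2-SVP to B3LYP-D3(BJ)/def2-TZVP//B3LYP-D3(BJ)/def2-SVP raises the barrier, counted from the separated molecules, by 3.3 kcal/mol. Second functional: in electronic energy in the gas phase, the change from B3LYP-D3(BJ)/def2-SVP to PBE0-D3(BJ)/def2-SVP//B3LYP-D3(BJ)/def2-SVP lowers the barrier, counted from the separated molecules, by 1.5 kcal/mol. Third functional: in electronic energy in the gas phase, the change from B3LYP-D3(BJ)/def2-SVP to ωB97X-D/def2-SVP//B3LYP-D3(BJ)/def2-SVP raises the barrier, counted from the separated molecules, by 3.5 kcal/mol. Same functional, other basis set: in electronic energy in the gas phase, the change from B3LYP-D3(BJ)/def2-SVP to ωB97X-D/6-311+G(d,p)//B3LYP-D3(BJ)/def2-SVP raises the barrier, counted from the separated molecules, by 4.9 kcal/mol. Remaining level: in electronic energy in the gas phase, the change from B3LYP-D3(BJ)/def2-SVP to M06-2X/def2-TZVP//B3LYP-D3(BJ)/def2-SVP raises the barrier, counted from the separated molecules, by 5.9 kcal/mol.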